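Question: given only the drawn structures of an enal and a four-membered ring alkene that join into a fused dihydropyran, how high is the climb, how long are the two new bonds at the saddle point, and where on the path does that saddle point lie?

The forecaster thought at once of a closure in which four atoms of one molecule meet two atoms of the other. It reasoned that the carbonyl group should polarise the enal toward its methylene end, so that this carbon would engage the ring alkene with the tighter contact. The oxygen was thought to be the poorer partner at that stage, and the carbon-oxygen contact was expected to stay clearly the longer of the two. On the energy, the forecaster argued that an alkene without any helping substituent should be a weak match for the enal, and that the methyl group would not help the pairing. It reasoned that the reactive pi bond of the small ring should offset part of this cost. The forecaster assumed that closing two molecules into one ring would carry a further cost in free energy even from the complex. With one bond pictured as partly made and the other still long, the forecaster expected a saddle point in the middle of the path.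

Now the structures themselves. To fix the names, partner A is `[CH2:9]=[C:7](C)[CH:8]=[O:4]`, which bears O4, C7, C8 and C9, and partner B is `[CH:5]1=[CH:2]CC1`, which bears C2 and C5. As drawn, C9-C2 forms and O4-C5 forms, and nothing is cut. In the product C7-C8 rises to a double bond. C9-C7 drops to a single bond, and C8-O4 drops to a single bond as well. C2-C5 drops to a single bond inside its ring of four atoms, which stays intact and ends up fused to the new ring. The reacting atoms form a ring of six atoms at the transition state, and the arrangement is endo.

The geometry comes next. The optimised saddle point has a single imaginary frequency of 506i cm-1, and the path runs in one stage. The carbon-carbon contact appears as C9-C2 at 2.04 Å at the transition state. For that distance, the forecast of 2.10 Å for C9-C2 was 0.06 Å too long, which counts as a hit. The end value of this bond is C9-C2 at 1.53 Å at the product end of the path. The contact to oxygen is found as O4-C5 at 2.24 Å at the transition state. The forecast of 2.45 Å for O4-C5 was 0.21 Å too long. Once the ring is closed, the calculation has O4-C5 at 1.42 Å at the product end of the path.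

How far have the bonds come at this point? A convention is needed here: bond orders are Wiberg bond orders in the IAO basis and charges are IAO charges, at B3LYP-D3(BJ)/def2-SVP. Along the carbon-carbon contact, C9-C2 has made 46% of its change in bond order at the transition state, and along the other, O4-C5 has made 26% of its change in bond order. As a single figure for both, the two forming bonds have made 36% of their change in bond order on average. Among the bonds that only change their order, the saddle point shows C7-C8 with a bond order of 1.30 and C2-C5 with a bond order of 1.44. Regarding the place of the saddle point on the path, the blind forecast that the transition state would be central does not hold: the transition state is early.

Which way does charge move between the two molecules? In the calculation partner A has taken up 0.17 e of charge at the transition state, and on the orbital side the gap from the HOMO of partner A to the LUMO of partner B at B3LYP-D3(BJ)/def2-SVP, 7.5 eV, is larger than the gap from the HOMO of partner B to the LUMO of partner A at B3LYP-D3(BJ)/def2-SVP, 5.0 eV.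

The energies remain, and they need their convention: unless something else is named, an energy here is a free energy (harmonic, 1 atm) at PBE0-D3(BJ)/def2-TZVP on geometries from B3LYP-D3(BJ)/def2-SVP in the gas phase, and a barrier is counted from the complex of the two partners. A look at what the deformation of each molecule costs comes before the free energy: the 18.9 kcal/mol of electronic energy to distort partner A, the 10.2 kcal/mol of electronic energy to distort partner B and the electronic interaction energy of -12.2 kcal/mol between them add up to the barrier of 16.9 kcal/mol in electronic energy above the separated molecules at B3LYP-D3(BJ)/def2-SVP in the gas phase. The ring closure ends with a reaction energy in free energy (harmonic, 1 atm) between the minima at the two ends of the path at PBE0-D3(BJ)/def2-TZVP//B3LYP-D3(BJ)/def2-SVP in the gas phase that comes to -28.7 kcal/mol. The climb that the question asks about is a barrier in free energy (harmonic, 1 atm) above the complex of the two partners at PBE0-D3(BJ)/def2-TZVP//B3LYP-D3(BJ)/def2-SVP in the gas phase that comes to 21.4 kcal/mol. On this last item, the blind forecast of 31.0 kcal/mol for the barrier in free energy (harmonic, 1 atm) above the complex of the two partners at PBE0-D3(BJ)/def2-TZVP//B3LYP-D3(BJ)/def2-SVP in the gas phase was 9.6 kcal/mol too high.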